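What lay before the forecaster? Two drawn reactants, `N=[C:9](N)[NH2:3]` and `C=[CH:2]C`, the two drawn products, `[H]/N=[C:9](\N)[C:2](=C)C` and `[NH3:3]`, and the list of bonds that change. C2-C9 forms and H2-N3 forms, while C2-H2 breaks and C9-N3 breaks. The four reacting atoms make a ring of four atoms at the transition state. No energy, no length and no bond order of the calculation was on view.

How high did the barrier look from there? The forecaster reasoned that nothing in either partner helps the exchange. It thought the hydrogen on the alkene carbon would be hard to remove as a proton. The forecaster judged that the central carbon of the guanidine, with its three nitrogen neighbours, should be a poor place for attack. The forecaster also thought a four-membered arrangement would be costly. A very high barrier was therefore expected.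

Where would the hydrogen sit? The forecaster reasoned that the motion at the transition state should be chiefly that of the hydrogen, since the bond it leaves was thought to be strong and the nitrogen has a lone pair to receive it. It expected the hydrogen roughly between its two partners and somewhat closer to nitrogen.

What of the new carbon-carbon bond? The forecaster argued that this bond would have to be substantially developed, so that it could make up for the carbon-hydrogen bond being given up inside the ring. Its length was expected to lie beyond that of a finished single bond.

What look should the transition state have as a whole? The forecaster assumed a hydrogen partly transferred, a carbon-carbon bond partly made and an energy balance that should be close to even. From these it concluded that the transition state would be central.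

Bond orders (Wiberg, IAO basis) and IAO charges are ours, at B3LYP-D3(BJ)/def2-SVP on the geometries of the RGD1 data set. The saddle point and the energies are that set's own: electronic energies at B3LYP-D3/TZVP in the gas phase, each side as the set optimised it, each molecule on its own. The set assigned the saddle point to this reaction with a trained classifier, and it reports no path followed from it at a DFT level.

What does the new carbon-carbon contact look like? The optimised saddle point has a C2-C9 distance of 2.32 Å at the transition state. On this length, the forecast of 1.75 Å for C2-C9 was 0.57 Å too short.

Where is the hydrogen found? The same structure shows an H2-N3 distance of 1.08 Å, with a C2-H2 distance of 1.84 Å. The forecast of 1.30 Å for H2-N3 was 0.22 Å too long.

What remains of the carbon-nitrogen bond that has to break? In the calculation it stands at a C9-N3 distance of 1.53 Å, with a C9-N3 bond order of 0.83.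

How far has each bond come, counted in bond order? For the two bonds to hydrogen, C2-H2 has made 84% of its change in bond order, and H2-N3 has made 73% of its change in bond order. For the two bonds at C9, C2-C9 has made 27% of its change in bond order, and C9-N3 has made 26% of its change in bond order. Set against one another, at the transition state, H2-N3 is further along than C2-C9, and at the transition state, C2-H2 is further along than C9-N3.

What does the average say? Over the whole ring, the four forming and breaking bonds have made 52% of their change in bond order on average at the transition state. As to the look of the saddle point, the blind forecast that the transition state would be central holds: this is a central transition state.

How do the two sides compare in energy? The calculation finds a reaction energy of -0.4 kcal/mol. For the way back there is a 77.6 kcal/mol reverse barrier above the separate products.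

How high is the climb in the forward direction? It comes out as a barrier above the separate reactants that comes to 77.2 kcal/mol. Here the blind forecast of 80.0 kcal/mol for the barrier was 2.8 kcal/mol too high.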